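Study notes, two reactions: the chloro member, `O=[C:1]1[CH2:2][CH:6]=[C:4](Cl)[C@H:7](c2ccccc2)[O:9]1>>O=[C:1]=[O:9].Cl/[C:4]([CH:6]=[CH2:2])=[CH:7]\c1ccccc1`, and the ethyl member, `CC[C:4]1=[CH:6][CH2:2][C:1](=O)[O:9][C@@H:7]1c1ccccc1>>CC/[C:4]([CH:6]=[CH2:2])=[CH:7]\c1ccccc1.O=[C:1]=[O:9]`. One class holds both reactions shown: taken from left to right as drawn, either one is a retro-hetero-Diels-Alder loss of carbon dioxide from a 3,6-dihydro-2-pyranone to a diene.

One thing separates the two: the group on C4, a chlorine atom in the chloro member and an ethyl group in the ethyl member. On the left-hand side of each reaction stands a single molecule, a six-membered ring holding the ester group. Round the ring as drawn: C1 is the carbonyl carbon, bonded to the ring oxygen O9 and to the methylene carbon C2; C2 is bonded to C6; C6 is double-bonded to C4; C4 is bonded to C7, the carbon with the phenyl group; and C7 closes the ring back to O9. On the right-hand side each reaction has two molecules: carbon dioxide, made of C1, O9 and the carbonyl oxygen, and an open-chain diene running C2, C6, C4, C7.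

The same bonds change in both members. Two bonds are gone: C2-C1 and C7-O9. C2-C6, C4-C7 and O9-C1 each rise to a double bond, and C6-C4 drops to a single bond.

On the left-hand side the group sits on C4 as a substituent of the ring double bond. On the right-hand side it sits on that same carbon, an inner carbon of the diene. It stands on an atom whose own bonds change, C6-C4 and C4-C7. C7, next to it, is one end of the broken C7-O9 bond; C2-C1 lies further off.

A reaction energy is, for both members, the difference between the separate, relaxed molecules of the two sides, left-hand side subtracted from right-hand side; gas phase and electronic energy are common to the four reaction energies; the same structures, those optimised at B3LYP-D3(BJ)/def2-SVP, are used at both levels; lower means further towards the negative; at 1.0 kcal/mol or less apart, two reaction energies are too close to call. Taken at M06-2X/def2-TZVP, the reaction energy is -0.9 kcal/mol in the chloro member's case and 0.8 kcal/mol in the ethyl member's; the two differ by 1.7 kcal/mol, with the chloro member the lower. The chloro member's reaction energy at ωB97M-V/def2-TZVP amounts to 0.6 kcal/mol, the ethyl member's to 2.6 kcal/mol; the difference comes to 2.0 kcal/mol, and the lower value belongs to the chloro member. The ethyl member's reaction energy less the chloro member's equals the energy of an exchange on paper, in which the ethyl member's reaction runs forwards and the chloro member's backwards. The step from M06-2X/def2-TZVP to ωB97M-V/def2-TZVP changes the reaction energy of the chloro member by +1.5 kcal/mol and that of the ethyl member by +1.8 kcal/mol; the difference between the two changes by 0.3 kcal/mol, from +1.7 kcal/mol to +2.0 kcal/mol. In this class, where 388 pairs of 307 reactions are counted, a pair's difference changes by a median of 0.3 kcal/mol, against 0.3 kcal/mol for a reaction energy alone, both as sizes; in eight pairs out of ten the change is 0.6 kcal/mol or less; a lower member is named at M06-2X/def2-TZVP in 273 pairs; at ωB97M-V/def2-TZVP that member stays lower in 256, gives way in none, and the call is too close in 17; this pair is one of the pairs counted for the class. If a pair is a new one of this class, take the difference as it stands at M06-2X/def2-TZVP and use that value at ωB97M-V/def2-TZVP: eight pairs out of ten stay within 0.6 kcal/mol; the lower member stays the lower in 256 of 273 pairs that can be ranked; here the difference is no steadier than a single reaction energy, whose median shift is 0.3 kcal/mol against 0.3 kcal/mol; the 0.6 kcal/mol reflects how the differences scatter, not how accurate either level is. The rule, applied to this pair, misses by 0.3 kcal/mol, within the 0.6 kcal/mol allowed; the ranking is the same both times: the chloro member lies lower at M06-2X/def2-TZVP and at ωB97M-V/def2-TZVP.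

How often such an estimate holds was counted on some computed cases of the class; for further cases it may hold less often.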